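`CC(=O)[C:5]#[N+:8][O-:7].CC[C:2](C)=[S:1]`

Take the two bonds to be made, C5-S1 and O7-C2, and find their atoms in the reaction as drawn: `CC(=O)[C:5]#[N+:8][O-:7].CC[C:2](C)=[S:1]>>CC[C@:2]1(C)[O:7][N:8]=[C:5](C(C)=O)[S:1]1`. The step drawn here, read from left to right, is a 1,3-dipolar cycloaddition of a nitrile oxide to a thiocarbonyl group.

What do you have on the left? One molecule is a nitrile oxide carrying an acetyl group. The carbonyl carbon of that group is bonded to C5, C5 is joined by a triple bond to N8, and N8 is bonded to O7. N8 has a formal positive charge and O7 a formal negative charge. The other molecule is a thiocarbonyl compound, where C2 bears a methyl group and an ethyl group and is double-bonded to S1. And on the right? You have one neutral molecule, a five-membered ring running C2, O7, N8, C5, S1 and back to C2. C5-S1 forms between the nitrile oxide's carbon and the sulfur, and O7-C2 forms between its oxygen and the thiocarbonyl carbon. Which drawn bonds lose order? S1-C2 drops to a single bond, and C5-N8, triple on the left, is a double bond in the ring. Does any bonded pair of atoms come apart? None does. The formal charges are gone from N8 and O7. C2 now has four different groups, methyl, ethyl, O7 and S1, and the product is drawn as one of its two mirror forms.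

Each reaction energy is taken between the separate, relaxed molecules of the two sides; the energies are electronic, in the gas phase; the geometries come from B3LYP-D3(BJ)/def2-SVP and stay the same at both levels. This step's reaction energy is -49.1 kcal/mol at M06-2X/def2-TZVP and -51.9 kcal/mol at ωB97M-V/def2-TZVP, a shift of -2.8 kcal/mol. Within the class, over 71 counted steps, shifts run from -4.5 kcal/mol to -2.2 kcal/mol in eight cases of ten, with a median of -3.2 kcal/mol; this step is among those counted and lies inside that span. For a further step of this class, its reaction energy at M06-2X/def2-TZVP less 3.2 kcal/mol stands for the one at ωB97M-V/def2-TZVP, allowing 1.3 kcal/mol (how far that span reaches from its median); it is the shift's spread that the margin measures: how near either level comes to the true value is another matter. Applied to this step, the rule turns -49.1 kcal/mol into -52.3 kcal/mol (less 3.2 kcal/mol), against -51.9 kcal/mol at ωB97M-V/def2-TZVP; the difference, 0.4 kcal/mol, is inside the margin.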